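Which bonds change in this step, and how far does its barrier shift?

Begin with the groups at the reacting atoms, in the reaction as drawn: `COC(=O)[C@@H:2]([CH3:4])[S@:6](C)=[O:3]>>COC(=O)[CH:2]=[CH2:4].C[S:6][OH:3]`. The step drawn here, read from left to right, is a sulfoxide syn elimination.

The reactant is a methyl ester. Its carbon C2, next to the ester carbonyl, bears one hydrogen, the methyl carbon C4 and the sulfur S6. S6 carries a methyl group and the oxygen O3, and H4 is one of the three hydrogens on C4. H4 passes from C4 to O3, so H4-C4 breaks and H4-O3 forms. C2-S6 breaks as well, C4-C2 rises to a double bond, and S6-O3 drops to a single bond. Two molecules result: `[CH2:4]=[CH:2]C(=O)OC`, an ester with a methylene end at C4, and `C[S:6][OH:3]`, with O3 as a hydroxyl oxygen on S6.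

Barriers are heights above the reactant at its lowest located minimum; the barriers told here are electronic energies, all at B3LYP-D3(BJ)/def2-SVP; the structures are the gas-phase ones throughout, and a solvent model is laid on them in single-point calculations. For this step the calculation gives a barrier of 18.6 kcal/mol in the gas phase and of 20.1 kcal/mol in a conductor-like polarizable continuum model of toluene, and the shift is +1.5 kcal/mol. In the class as counted, 106 steps, the shift of the barrier has +1.1 kcal/mol as its median and +0.4 kcal/mol to +1.6 kcal/mol as the span of eight in ten; this step is one of the counted; it lies within that span. When a further step of the class is taken up, the estimate of the barrier in the conductor-like model of toluene is the value in the gas phase plus 1.1 kcal/mol, plus or minus 0.7 kcal/mol, the farthest that the span runs from its median; the margin is as wide as the shift scatters in the class and says nothing of a model's accuracy; the margin of this class is larger than half of its median shift (0.7 kcal/mol against 1.1 kcal/mol): in eight of ten counted steps the barrier shifts the same way, by +0.4 kcal/mol at one end and +1.6 kcal/mol at the other. Carried out on this step, the rule gives 18.6 kcal/mol plus 1.1 kcal/mol, that is 19.7 kcal/mol; computed in the conductor-like model of toluene, the barrier is 20.1 kcal/mol, so that 0.4 kcal/mol lies between the two, inside the margin; had nothing been added, 1.5 kcal/mol would lie between the two. B3LYP-D3(BJ)/def2-SVP puts this step's gas-phase barrier too low: on the same geometries ωB97M-V/def2-TZVP gives 32.5 kcal/mol.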